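The bonds to be made and broken go by the atom labels of the reaction as drawn, `Fc1ccccc1[C:5]([CH:6]=[C:10]=[O:1])=[O:3].C[CH:2]=[O:4]>>C[C@H:2]1[O:3][C:5](c2ccccc2F)=[CH:6][C:10](=[O:1])[O:4]1`. The step drawn here, read from left to right, is a [4+2] cycloaddition of an alpha-oxoketene with a carbonyl compound to a 1,3-dioxin-4-one. O3-C2 and C10-O4 are the two bonds that form, and no pair of atoms bonded on the left side comes apart on the right. Two molecules stand on the left. The alpha-oxoketene `[O:1]=[C:10]=[CH:6][C:5](=[O:3])c1ccccc1F` holds a ketone carbonyl, C5 double-bonded to O3, and a ketene unit, C6 double-bonded to C10 and C10 double-bonded to O1, with the single bond C5-C6 between the two. Acetaldehyde `C[CH:2]=[O:4]` holds an aldehyde carbonyl, C2 double-bonded to O4. One molecule stands on the right: `C[C@@H:2]1[O:4][C:10](=[O:1])[CH:6]=[C:5](c2ccccc2F)[O:3]1`, which contains a six-membered ring with two oxygen atoms in it. The ketone oxygen O3 closes onto the aldehyde carbon C2, and the aldehyde oxygen O4 closes onto the ketene carbon C10. C2-O4 drops to a single bond, O3-C5 drops to a single bond and C6-C10 drops to a single bond, and C5-C6 rises to a double bond. C2 carries a methyl group and a hydrogen atom, and on the right side it is a stereocentre, drawn with one configuration. C5 carries the ortho-fluorophenyl group, its fluorine on the ring carbon next to the point of attachment. C6 carries one hydrogen atom. No atom on either side bears a formal charge.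

Energies, geometries and harmonic frequencies alike come from B3LYP-D3(BJ)/def2-SVP, gas phase; in this class two molecules become one; both reaction energies are taken between the separate, relaxed molecules of the two sides, the reactant side's energy being taken off the product side's; 298.15 K, every species an ideal gas at 1 atm. The electronic reaction energy of this step, -33.7 kcal/mol, becomes -14.0 kcal/mol in free energy: the correction amounts to +19.7 kcal/mol. By itself the entropy term is +15.6 kcal/mol: of two molecules' translation and rotation only one molecule's is left in the product; zero-point energy and thermal enthalpy make up the other +4.1 kcal/mol of the correction. Leaving the class aside and counting all 22,021 computed steps in which two molecules become one, none larger than 28 non-hydrogen atoms, the corrections have their median at +18.1 kcal/mol; +16.1 kcal/mol to +19.7 kcal/mol holds four in five; so a step of no known class is estimated by its electronic reaction energy plus 18.1 kcal/mol, with 2.0 kcal/mol as the margin. That margin comes from the classes counted, most of them cycloadditions, and does not hold for every class: many steps that join two molecules add only about 15 kcal/mol. Counting this class alone, 473 steps give a median correction of +19.7 kcal/mol, four in five between +18.8 kcal/mol and +20.5 kcal/mol; the step told here stands inside that range. On a further step of the class the estimate of the reaction energy in free energy is its electronic reaction energy plus 19.7 kcal/mol, give or take 0.9 kcal/mol, as far as that range reaches from the median; the margins told here describe the correction's spread, not the reaction energy's accuracy. The coarser rule, worked on this step, gives -15.6 kcal/mol where the calculation has -14.0 kcal/mol: 1.6 kcal/mol apart, inside the coarser rule's margin of 2.0 kcal/mol. The class's rule on this step: -33.7 kcal/mol plus 19.7 kcal/mol gives -14.0 kcal/mol, which is the computed value to the tenth; of the two the class's rule lands nearer.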